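`C[CH:2]=[C:1]=O.O=[N+]([O-])c1cccc([CH:5]=[O:4])c1>>C[C@H:2]1[C:1](=O)[O:4][C@@H:5]1c1cccc([N+](=O)[O-])c1`

`O=[C:1]=[CH:2]F.O=[N+]([O-])c1cccc([CH:5]=[O:4])c1>>O=[N+]([O-])c1cccc([C@@H:5]2[C@@H:2](F)[C:1](=O)[O:4]2)c1`

The pair shown is made of two reactions of a single class: from left to right as drawn, a [2+2] cycloaddition of a ketene with a carbonyl compound to a beta-lactone each time.

A single group separates the two reactions: the methyl member has a methyl group on C2 where the fluoro member has a fluorine atom. On the left-hand side of the methyl member stand methylketene, in which C2 is doubly bonded to C1 and C1 is doubly bonded to the ketene oxygen, and an aldehyde: a benzene ring bearing a nitro group and, meta to it, the formyl carbon C5, doubly bonded to O4. The left-hand side of the fluoro member holds fluoroketene and this same aldehyde. The right-hand side of each reaction is one molecule, a beta-lactone, with a four-membered ring. Two bonds form in both members: C2-C5 and C1-O4. The C2-C1 bond drops to a single bond, and the C5-O4 bond drops to a single bond. C2 and C5 are drawn as stereocentres on the right-hand side. The changed group stands directly on C2, an atom whose bonds change, on both sides of the reaction. On the left-hand side, C2 is the terminal carbon of the ketene; on the right-hand side, it is a ring carbon joined to C1 and C5.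

What is compared throughout is the electronic reaction energy in the gas phase; either member's reaction energy is a difference between the separate, relaxed molecules of the two sides: right-hand side less left-hand side; lower means further towards the negative; at 1.0 kcal/mol or less apart, two reaction energies are too close to call; structures are not part of the comparison: reactants and products are those optimised at B3LYP-D3(BJ)/def2-SVP for both levels.

The reaction energies at B3LYP/def2-SVP are -25.2 kcal/mol (the methyl member) and -35.4 kcal/mol (the fluoro member); the difference comes to 10.2 kcal/mol, and the lower value belongs to the fluoro member.

Taken at B3LYP-D3(BJ)/def2-SVP, the reaction energy is -30.5 kcal/mol in the methyl member's case and -39.7 kcal/mol in the fluoro member's, so that the fluoro member lies 9.2 kcal/mol lower.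

Subtracting the methyl member's reaction energy from the fluoro member's gives the energy of a formal exchange: the fluoro member's reaction forwards, the methyl member's backwards.

The methyl member's reaction energy shifts by -5.3 kcal/mol between B3LYP/def2-SVP and B3LYP-D3(BJ)/def2-SVP; the fluoro member's shifts by -4.3 kcal/mol; with its sign, the difference is -10.2 kcal/mol before and -9.2 kcal/mol after the change, 1.0 kcal/mol apart.

For this class the count runs over 461 pairs, which draw on 357 reactions: 0.9 kcal/mol is the median size of a difference's change, 5.4 kcal/mol that of a reaction energy's shift; in eight pairs out of ten the change is 1.5 kcal/mol or less; for the 396 pairs that can be ranked at B3LYP/def2-SVP, the ranking at B3LYP-D3(BJ)/def2-SVP is the same in 379, reversed in none and too close to call in 17; this pair is part of that count.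

For one more pair from the class, estimate the difference at B3LYP-D3(BJ)/def2-SVP by the one at B3LYP/def2-SVP; eight times out of ten the two lie within 1.5 kcal/mol; the ranking is kept in 379 of 396 ranked pairs; the 0.9 kcal/mol of a difference compares with 5.4 kcal/mol for a reaction energy on its own: at least double; the counts compare one setting with the other and give no verdict on either level.

This pair's own difference changes by 1.0 kcal/mol between the two settings, within the rule's 1.5 kcal/mol; at B3LYP/def2-SVP as at B3LYP-D3(BJ)/def2-SVP, the lower reaction energy belongs to the fluoro member.

How often such an estimate holds was counted on some computed cases of the class; for further cases it may hold less often.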